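What is the barrier of this step, when one saddle point can be quoted as so many different numbers?

Start from the drawing: `O=[N+]([O-])c1ccc([C:2]#[N+:5][CH2-:8])cc1.N#CC[C:4]#[CH:9]>>N#CC[C:4]1=[CH:9][C:2](c2ccc([N+](=O)[O-])cc2)=[N:5][CH2:8]1`. A para-nitrophenyl group sits on C2, which is bonded to N5, and N5 is bonded to the methylene end C8. N5 carries the formal positive charge and C8 the formal negative charge. In the other molecule, the triple bond joins C4 and C9: C9 is the terminal carbon with its hydrogen, and C4 carries a cyanomethyl group. C2-C9 and C8-C4 are the new bonds. The drawn product has a five-membered ring.

As drawn, from left to right, this step is a 1,3-dipolar cycloaddition of a nitrile ylide to an alkyne.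

The forecaster reasoned that the nitrile ylide was a reactive, high-energy dipole. The forecaster judged the alkyne mildly activated by its cyanomethyl group. It thought the nitrophenyl group would quench the dipole somewhat. The forecaster reasoned that these two groups would raise an otherwise low barrier. Two strong new single bonds should replace two pi bonds, and the forecaster expected a deeply downhill reaction.

Now we turn to the calculation. Here the level is ωB97M-V/def2-TZVP//B3LYP-D3(BJ)/def2-SVP in the gas phase, energies are told in electronic energy and a barrier is measured from the separated molecules, save where something else is named. Counted this way, the step has a barrier of 6.5 kcal/mol above the separated molecules, in electronic energy at ωB97M-V/def2-TZVP//B3LYP-D3(BJ)/def2-SVP in the gas phase. On the height of this climb, the blind forecast of 8.0 kcal/mol for the barrier in electronic energy above the separated molecules at ωB97M-V/def2-TZVP//B3LYP-D3(BJ)/def2-SVP in the gas phase was 1.5 kcal/mol too high, which counts as a hit.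

Now walk along the kinds of energy, one at a time. The first move takes us to a barrier of 7.3 kcal/mol above the separated molecules, in electronic energy with zero-point energy at ωB97M-V/def2-TZVP//B3LYP-D3(BJ)/def2-SVP in the gas phase. Next on the way stands a barrier of 7.1 kcal/mol above the separated molecules, in enthalpy at ωB97M-V/def2-TZVP//B3LYP-D3(BJ)/def2-SVP in the gas phase. The saddle point then shows a barrier of 19.1 kcal/mol above the separated molecules, in free energy (harmonic, 1 atm) at ωB97M-V/def2-TZVP//B3LYP-D3(BJ)/def2-SVP in the gas phase. Treating the low modes after Grimme brings us to a barrier of 20.4 kcal/mol above the separated molecules, in free energy (low modes after Grimme, 1 atm) at ωB97M-V/def2-TZVP//B3LYP-D3(BJ)/def2-SVP in the gas phase.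

For dissolved molecules, the standard state of a free energy is the reference concentration at which every species is counted, fixed on the molar scale in place of a reference pressure. On that scale, the harmonic treatment yields a barrier of 17.2 kcal/mol above the separated molecules, in free energy (harmonic, 1 M) at ωB97M-V/def2-TZVP//B3LYP-D3(BJ)/def2-SVP in the gas phase. The Grimme treatment arrives at a barrier of 18.5 kcal/mol above the separated molecules, in free energy (low modes after Grimme, 1 M) at ωB97M-V/def2-TZVP//B3LYP-D3(BJ)/def2-SVP in the gas phase.

Now keep the structures and change only the method. One set of structures, the saddle point and the minima on both sides as optimised at B3LYP-D3(BJ)/def2-SVP, gives a barrier in electronic energy above the separated molecules in the gas phase of 3.6 kcal/mol at B3LYP-D3(BJ)/def2-SVP, 6.8 kcal/mol at M06-2X/def2-TZVP, 6.8 kcal/mol at ωB97X-D/6-311+G(d,p), 6.0 kcal/mol at ωB97X-D/def2-SVP and 6.5 kcal/mol at ωB97M-V/def2-TZVP. One by one, from B3LYP-D3(BJ)/def2-SVP to M06-2X/def2-TZVP//B3LYP-D3(BJ)/def2-SVP the barrier, counted from the separated molecules, rises by 3.2 kcal/mol; both barriers are in electronic energy in the gas phase. In the same way, from B3LYP-D3(BJ)/def2-SVP to ωB97X-D/6-311+G(d,p)//B3LYP-D3(BJ)/def2-SVP the barrier, counted from the separated molecules, rises by 3.2 kcal/mol; both barriers are in electronic energy in the gas phase. Finally, from B3LYP-D3(BJ)/def2-SVP to ωB97X-D/def2-SVP//B3LYP-D3(BJ)/def2-SVP the barrier, counted from the separated molecules, rises by 2.4 kcal/mol; both barriers are in electronic energy in the gas phase.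

That leaves the place where the step leads. The step ends with a -99.8 kcal/mol reaction energy between the separate, relaxed molecules of the two sides, in electronic energy at ωB97M-V/def2-TZVP//B3LYP-D3(BJ)/def2-SVP in the gas phase. As for the overall energy change, the blind forecast of -62.0 kcal/mol for the reaction energy in electronic energy between the separate, relaxed molecules of the two sides at ωB97M-V/def2-TZVP//B3LYP-D3(BJ)/def2-SVP in the gas phase was 37.8 kcal/mol too high. The path has a -91.3 kcal/mol reaction energy between the minima at the two ends of the path, in electronic energy at ωB97M-V/def2-TZVP//B3LYP-D3(BJ)/def2-SVP in the gas phase. Then comes a -86.8 kcal/mol reaction energy between the minima at the two ends of the path, in electronic energy at B3LYP-D3(BJ)/def2-SVP in the gas phase.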